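The azide `C[Si](C)(C)[N:4]=[N+:6]=[N-:7]` carries a trimethylsilyl group on N4, which is joined through the central N6 to the terminal N7. In the enal `C/[CH:8]=[CH:1]/C=O` the double bond C8-C1 has a methyl group on C8 and the aldehyde group on C1. The product `C[C@@H:8]1[C@@H:1](C=O)[N:7]=[N:6][N:4]1[Si](C)(C)C` contains a ring of five atoms. To close it, N4-C8 forms and N7-C1 forms in the same step, and C8-C1 and N4-N6 each drop to a single bond. At the transition state the reacting atoms form a ring of five atoms, and the aldehyde's carbonyl group is s-cis to the reacting double bond C8-C1.

From the structures, the forecaster reasoned that the aldehyde group should make the alkene a better acceptor and so ease the addition somewhat. The methyl group on C8 and the silyl group on N4 were expected to cost something at that end of the ring. The forecaster argued that the linear azide would have to bend considerably, so the barrier should lie toward the upper end of the range for such cycloadditions. For the reaction energy, the forecaster reasoned that two sigma bonds would be bought with two pi bonds. It thought that the ring and the lost conjugation of the alkene with the carbonyl group would take some of that gain back, so the product side should lie clearly but not dramatically below the reactant side.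

A convention for the energies comes next: unless something else is named, an energy here is an electronic energy at ωB97M-V/def2-TZVP on geometries from B3LYP-D3(BJ)/def2-SVP in the gas phase, and a barrier is counted from the separated molecules. For the climb to the saddle point the calculation gives a barrier in electronic energy above the separated molecules at ωB97M-V/def2-TZVP//B3LYP-D3(BJ)/def2-SVP in the gas phase that comes to 18.8 kcal/mol. The blind forecast of 19.0 kcal/mol for the barrier in electronic energy above the separated molecules at ωB97M-V/def2-TZVP//B3LYP-D3(BJ)/def2-SVP in the gas phase came out 0.2 kcal/mol too high, which counts as a hit. The two sides of the step are separated by a reaction energy in electronic energy between the separate, relaxed molecules of the two sides at ωB97M-V/def2-TZVP//B3LYP-D3(BJ)/def2-SVP in the gas phase that comes to -20.6 kcal/mol. On this second quantity, the blind forecast of -20.0 kcal/mol for the reaction energy in electronic energy between the separate, relaxed molecules of the two sides at ωB97M-V/def2-TZVP//B3LYP-D3(BJ)/def2-SVP in the gas phase came out 0.6 kcal/mol too high, which counts as a hit.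

The same saddle point can be quoted in other kinds of energy. As the first correction, going from electronic energy to electronic energy with zero-point energy at B3LYP-D3(BJ)/def2-SVP in the gas phase raises the barrier, counted from the separated molecules, by 1.3 kcal/mol. With thermal terms included, going from electronic energy to enthalpy at B3LYP-D3(BJ)/def2-SVP in the gas phase moves the barrier, counted from the separated molecules, by 0.6 kcal/mol, which counts as about the same. The next kind brings a barrier in free energy (harmonic, 1 atm) above the separated molecules at ωB97M-V/def2-TZVP//B3LYP-D3(BJ)/def2-SVP in the gas phase that comes to 34.0 kcal/mol. With the low modes treated after Grimme, the optimised structures yield a barrier in free energy (low modes after Grimme, 1 atm) above the separated molecules at ωB97M-V/def2-TZVP//B3LYP-D3(BJ)/def2-SVP in the gas phase that comes to 34.1 kcal/mol. The standard state of a free energy names the reference concentration or pressure at which every species is counted, and for a dissolved species this is conventionally one mole per litre. Quoted for that state, the step has a barrier in free energy (low modes after Grimme, 1 M) above the separated molecules at ωB97M-V/def2-TZVP//B3LYP-D3(BJ)/def2-SVP in the gas phase that comes to 32.2 kcal/mol.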